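`CC(O[CH:2]([NH2:6])[CH2:7]C)[C:1](O)=[O:3]`

Let us draw the ring on the board: six atoms, C1, O3, H6, N6, C2 and C7, and every bond that changes lies between neighbours in that loop. The starting molecule is `CCC(N)OC(C)C(=O)O`, and with the labels written in it is `CC(O[CH:2]([NH2:6])[CH2:7]C)[C:1](O)=[O:3]`. C2 is the carbon that carries the amino group, the ether oxygen and the ethyl group; C7 is the methylene carbon of that ethyl group. C1 is the carbon of the carboxylic acid and O3 is its carbonyl oxygen. The two ends are tied by the ether oxygen and the carbon that bears the methyl group.

Now we go round the ring. C2-C7 breaks, and the ethyl group leaves C2. C7-C1 forms, and the same ethyl group arrives on the acid carbon. N6-H6 breaks and O3-H6 forms, which carries the hydrogen from nitrogen to the carbonyl oxygen. C2-N6 rises to a double bond, and C1-O3 drops to a single bond. What we end with is `[H]/[N:6]=[CH:2]/OC(C)[C:1](O)([OH:3])[CH2:7]C`: C1 holds two hydroxyl groups and the ethyl group, and C2 has become the carbon of an imine that is still bonded to the ether oxygen.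

So we have an ethyl group that moves from carbon to carbon and a hydrogen that moves from nitrogen to oxygen, both in the same ring. Three questions go on the board. Do the carbon shift and the hydrogen shift go at one pace, or one after the other? Where on the path does the transition state lie? And how high is it?

Two conventions before we walk the path. For the bonds, by bond order is meant the Wiberg bond order in the IAO basis. For the heights, energies are given in electronic energy at B3LYP-D3(BJ)/def2-SVP in the gas phase, unless something else is named, and a barrier is counted from the minimum at the reactant end of the path.

We stop near the middle and look at where C7 stands between its two carbon partners, and at whether H6 still belongs to nitrogen: at 51% of the stretch of the path in which the bonds change the electronic energy at B3LYP-D3(BJ)/def2-SVP in the gas phase is 61.6 kcal/mol above the minimum at the reactant end of the path, with C7-C1 at 2.17 Å (bond order 0.36), O3-H6 at 1.62 Å (0.13), C2-C7 at 2.30 Å (0.37), N6-H6 at 1.05 Å (0.76). As for the top of the path, the transition state comes at 57% of the stretch of the path in which the bonds change.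

Next we turn to the hydrogen. We pick a stop beyond the top and look again at the two distances from H6, and at what remains between C2 and C7: at 75% of the stretch of the path in which the bonds change the electronic energy at B3LYP-D3(BJ)/def2-SVP in the gas phase is 55.5 kcal/mol above the minimum at the reactant end of the path, with C7-C1 at 1.95 Å (bond order 0.72), O3-H6 at 1.32 Å (0.36), C2-C7 at 2.50 Å (0.08), N6-H6 at 1.21 Å (0.52).

That brings us back to the question of pace. For the old carbon-carbon bond and the new bond to oxygen, along the path O3-H6 lags behind C2-C7. On the nitrogen side, along the path N6-H6 lags behind C2-C7. For the two bonds to H6 themselves, along the path N6-H6 and O3-H6 change together. On the overall shape, along the path the bonds change in one stage.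

The question of height is still open. For the climb to the saddle point the calculation gives a 62.6 kcal/mol barrier in electronic energy above the minimum at the reactant end of the path at B3LYP-D3(BJ)/def2-SVP in the gas phase. A single-point energy on the same geometries yields a 70.6 kcal/mol barrier in electronic energy above the minimum at the reactant end of the path at ωB97M-V/def2-TZVP//B3LYP-D3(BJ)/def2-SVP in the gas phase.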